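Two bonds have to be made in `O=c1o[cH:2][cH:5][cH:3][cH:8]1.COC(=O)[C:4](SC)=[CH2:9]>>COC(=O)[C@@:4]1(SC)[C@@H:2]2OC(=O)[C@@H:8]([CH:3]=[CH:5]2)[CH2:9]1`: the new bond C8-C9 and the new bond C2-C4. The step drawn here, read from left to right, is a Diels-Alder reaction of a 2-pyrone with an alkene. The pyrone is a six-membered ring of five carbons and one oxygen, a cyclic ester in which the ring oxygen joins C2 to the unlabelled carbonyl carbon, and that carbonyl carbon is bonded to C8. Between C2 and C8 the ring runs through C5 and C3, with double bonds drawn between C2 and C5 and between C3 and C8, and each of these four carbons carries one hydrogen. The alkene has a methylene end, C9, and a substituted end, C4, which bears a methyl ester group and a methylthio group and has no hydrogen. C8-C9 joins the ring carbon next to the carbonyl carbon to the methylene end, and C2-C4 joins the oxygen-bearing ring carbon to the substituted end. No pair of atoms bonded on the left is parted on the right. C5-C2 drops to a single bond, C8-C3 drops to a single bond, C9-C4 drops to a single bond, and C3-C5 rises to a double bond. The product is one bicyclic lactone with C2 and C8 as bridgeheads, linked by three bridges of two atoms each: the ring oxygen with the carbonyl carbon, C5 with C3, and C4 with C9. C4 is now bonded to the ester carbon, the sulfur, C2 and C9.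

By reaction energy is meant the difference between the separate, relaxed molecules of the two sides; the geometries come from B3LYP-D3(BJ)/def2-SVP and stay the same at both levels; all energies are electronic energies in the gas phase. This step's reaction energy is -24.5 kcal/mol at B3LYP-D3(BJ)/def2-SVP and -29.0 kcal/mol at ωB97M-V/def2-TZVP; that is a shift of -4.5 kcal/mol. Among the 317 steps counted for this class, shifts run from -6.4 kcal/mol to -4.2 kcal/mol in eight cases of ten, with a median of -5.2 kcal/mol; this step, one of those counted, lies inside that span. For a further step in this class, take 5.2 kcal/mol off the value at B3LYP-D3(BJ)/def2-SVP, and the result estimates that step's reaction energy at ωB97M-V/def2-TZVP, with a margin of 1.2 kcal/mol (how far that span reaches from its median); what the margin covers is the shift's spread among the counted steps, not the error of either level. Applied to this step, the rule turns -24.5 kcal/mol into -29.7 kcal/mol (less 5.2 kcal/mol); the calculation at ωB97M-V/def2-TZVP has -29.0 kcal/mol, a gap of 0.7 kcal/mol, inside the margin.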